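Both members carry out one step: `O[c:9]1[nH][cH:6][c:5]([CH3:7])[n:1]1>>O[C+:9]1N[CH-:6][C:5](=[CH2:7])[NH:1]1` for the hydroxy member and `[nH]1[cH:9][n:1][c:5]([CH3:7])[cH:6]1>>N1[CH+:9][NH:1][C:5](=[CH2:7])[CH-:6]1` for the hydrogen member. As drawn, H7 sits on the methyl carbon C7, which hangs on the ring carbon C5, and C5 is bonded to the ring nitrogen N1. C7-H7 breaks and N1-H7 forms, with the four atoms C7, H7, N1 and C5 making up the ring of the transition state. The one position that varies is C9, the ring carbon between the two nitrogens. C9 is bonded to N1, an atom that receives a bond, and in the drawn product it bears the formal positive charge while C6 bears the negative one.

The forecaster reasoned that a hydroxy group on C9 should feed a lone pair into the positive carbon of the product. It reasoned that the saddle point would already look like the product, so that part of this help should be felt there. The forecaster also thought that N1 would become a somewhat readier receiver of H7. It expected nothing of that kind in the hydrogen member.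

For the energies, the level is ωB97M-V/def2-TZVP//B3LYP-D3(BJ)/def2-SVP in the gas phase and the energies are given in electronic energy, unless something else is named; a barrier is counted from the minimum at the reactant end of the path. At this level of theory the barrier of the hydroxy member lies 4.0 kcal/mol above that of the hydrogen member. On the order of the two barriers, the forecast that the hydroxy member would have the lower barrier does not hold: the barrier for the hydroxy member, 86.6 kcal/mol, is higher than that for the hydrogen member, 82.6 kcal/mol. On the size of the gap, the forecast of 4.0 kcal/mol for the gap by which the hydroxy member would lie below the other came out 8.0 kcal/mol too large.

The transition states come next, and here the bond orders are of Wiberg's kind, in the IAO basis, at B3LYP-D3(BJ)/def2-SVP. The calculation gives lengths of 1.16 Å for N1-H7 and 1.82 Å for C7-H7 at the transition state of the hydroxy member, and beside them lengths of 1.17 Å for N1-H7 and 1.81 Å for C7-H7 at the transition state of the hydrogen member. Across the quantities available for both, the two members are about the same in the N1-H7 distance, the C7-H7 distance, the mean share of their change in bond order that the two forming and breaking bonds have made and the synchronicity, all at the transition state. As to the place of the saddle point on the path, the transition state is late in both members. Within the hydrogen member, C7-H7 and N1-H7 are about equally far along at the transition state of the hydrogen member.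

Where does each step end? At this level the reaction energy in electronic energy between the minima at the two ends of the path at ωB97M-V/def2-TZVP//B3LYP-D3(BJ)/def2-SVP in the gas phase for the hydrogen member, 52.6 kcal/mol, is lower than that for the hydroxy member, 61.9 kcal/mol. What comes with the lower barrier in this pair?

In this pair the lower barrier at ωB97M-V/def2-TZVP goes with the lower reaction energy between the minima at the two ends of the path.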